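The methoxymethyl member: `COC[N+:4]([B-:2](Cl)(Cl)[CH2:3][CH:5]=[CH2:6])=[CH2:7]>>COC[N:4]([B:2](Cl)Cl)[CH2:7][CH2:6][CH:5]=[CH2:3]`. The tert-butyl member: `CC(C)(C)[N+:4]([B-:2](Cl)(Cl)[CH2:3][CH:5]=[CH2:6])=[CH2:7]>>CC(C)(C)[N:4]([B:2](Cl)Cl)[CH2:7][CH2:6][CH:5]=[CH2:3]`.

Taken from left to right as drawn, each of the two reactions is a transfer of the allyl group from boron to the imine carbon within the adduct of an allylborane with an imine, over a ring of six, giving an aminoborane.

Same in both members: the reacting atoms and their labels. On the left-hand side of each, N4 carries a formal plus charge and a double bond to C7. N4 is also bonded to B2, which carries a formal minus charge and two chlorines. B2 holds the allyl chain as well, through C3, and the chain runs C3, C5, C6 with its double bond at C6-C5. On the right-hand side of each stands an aminoborane with no formal charges. There N4 holds a chain running C7, C6, C5, C3, and the double bond of that chain lies at the far end, at C5-C3. C6-C7 forms, a bond the left-hand side lacks. C3-B2 breaks. N4-C7 drops to a single bond. C6-C5 drops to a single bond. C5-C3 rises to a double bond. The one group that is changed is the third substituent on N4: methoxymethyl in the methoxymethyl member, tert-butyl in the tert-butyl member. On both sides it stands directly on N4, an atom whose bonds change, as N4 is one end of N4-C7.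

A difference of 1.0 kcal/mol or less is too close to call; above that, the lower reaction energy is the more negative or less positive one; the structures of reactants and products were optimised once, at B3LYP-D3(BJ)/def2-SVP, and both levels use them; either member's reaction energy is a difference between the reactant and the product, each at its lowest located minimum: right-hand side less left-hand side; neither the kind of energy nor the medium changes: each number is an electronic reaction energy in the gas phase.

The reaction energies at B3LYP-D3(BJ)/def2-SVP are -23.5 kcal/mol (the methoxymethyl member) and -19.5 kcal/mol (the tert-butyl member): the methoxymethyl member is lower in reaction energy by 4.0 kcal/mol.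

At B3LYP-D3(BJ)/def2-TZVP the reaction energy of the methoxymethyl member is -22.6 kcal/mol and that of the tert-butyl member -17.7 kcal/mol: a difference of 4.9 kcal/mol, and the methoxymethyl member lies lower.

Subtracting the methoxymethyl member's reaction energy from the tert-butyl member's gives the energy of a formal exchange: the tert-butyl member's reaction forwards, the methoxymethyl member's backwards.

Putting B3LYP-D3(BJ)/def2-TZVP in place of B3LYP-D3(BJ)/def2-SVP shifts the methoxymethyl member's reaction energy by +0.9 kcal/mol and the tert-butyl member's by +1.8 kcal/mol; that takes the difference from +4.0 kcal/mol to +4.9 kcal/mol: a change of 0.9 kcal/mol.

From 134 reactions of this class 182 pairs were formed and counted: this change of level shifts a reaction energy by 0.9 kcal/mol and the difference within a pair by 0.4 kcal/mol, median sizes; in eight pairs out of ten the difference changes by at most 0.8 kcal/mol; of 102 pairs with a lower member at B3LYP-D3(BJ)/def2-SVP, that member is still the lower at B3LYP-D3(BJ)/def2-TZVP in 90, the other one in none, and the call is too close in 12; this pair is one of the pairs counted for the class.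

If a pair is a new one of this class, the difference at B3LYP-D3(BJ)/def2-SVP is kept as the estimate at B3LYP-D3(BJ)/def2-TZVP, with 0.8 kcal/mol either way covering eight cases out of ten; the lower member stays the lower in 90 of 102 pairs that can be ranked; a difference changes by 0.4 kcal/mol in the median, a reaction energy on its own shifts by 0.9 kcal/mol: at least twice as much; whether either level is right in itself, these counts do not say.

For this pair the rule is off by 0.9 kcal/mol, a miss outside the 0.8 kcal/mol that covers eight pairs in ten; at B3LYP-D3(BJ)/def2-SVP as at B3LYP-D3(BJ)/def2-TZVP, the lower reaction energy belongs to the methoxymethyl member.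

How often such an estimate holds was counted on some computed cases of the class; for further cases it may hold less often.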